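`C(C)NC([C@H]1O[C@H]([C@@H]([C@@H]1O)O)n1c2[c:7]([c:6]([NH:5][C:1](=[O:3])[c:4]3c(Cl)ccc[cH:8]3)ncn2)nc1)=O`

The molecule is built from a sugar ring, a purine and a benzene ring. The sugar is a five-membered ring with one oxygen; it carries two hydroxyl groups and, on one carbon beside the ring oxygen, an amide arm ending in an ethyl group. The other carbon beside that oxygen is joined to a nitrogen in the five-membered part of the purine, which is fused to a six-membered ring. C6 of this six-membered ring holds N5, and N5 bears H5 and the acyl carbon C1. C1 carries O3 and is joined through C4 to the benzene ring, which has a chlorine on the carbon beside C4.

`C(C)NC([C@H]1O[C@H]([C@@H]([C@@H]1O)O)n1c2[c:7]([c:6]([NH:5][C:1](=[O:3])[c:4]3c(Cl)ccc[cH:8]3)ncn2)nc1)=O`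

The moving part is C1-N5, which joins the acyl group to the purine. The step is a rotation about the carbon-nitrogen bond of an N-aryl amide. At the start C6 stands on the side of O3, and at the end H5 does. Behind the energies and geometries stands OrbMol v2, which is a neural network potential.

The forecaster began from the amide link, judging that its partial double-bond character was weakened by the nitrogen lone pair leaking into the electron-poor purine through C6. The starting arrangement was taken for the usual preferred one of a secondary amide, yet it was thought imperfect, with O3 sitting near a ring nitrogen lone pair or the C7 side at some cost in repulsion. The end form, with the bulky purine beside the chlorophenyl ring, was judged to keep its crowding even though the carbonyl dipole and the ring arrangement relaxed, and the forecaster placed it above the start. The chlorophenyl ring was pictured well out of the amide plane, its lost conjugation leaving C1 a good acceptor for the nitrogen lone pair, which pointed to a barrier near or slightly above that of an ordinary anilide. Competing donation into the purine was thought to pull the other way, and the two effects were taken to roughly cancel. At the saddle point the forecaster saw the resonance lost, the nitrogen pyramidalizing and C1-N5 stretching.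

How does the axis respond along the path? C1-N5 is 1.39 Å at the start, 1.45 Å in the transition structure and 1.39 Å at the end. The guess of 1.44 Å for the axis at the saddle point turned out 0.01 Å too short. What happens to the atoms around it? At the saddle point the torsion O3-C1-N5-H5 comes to 78°; it is about 170° at the start and about -15° at the end. The torsion O3-C1-N5-C6 is about 0° at the start, -67° at the saddle and about 170° at the end. At the saddle point C6 and H5 straddle the carbonyl plane and lean toward O3. At the start the total of the bond angles around N5 is 359°, at the transition state about 350°, at the end 360°. The tilt about C6-N5, counted from flat, is about 15° at the start, about 25° at the transition state and about 20° at the end. The group joined through C1-C4 turns as well: the twist about C1-C4 (zero when flat) goes from about 65° at the start to about 30° at the transition state and to about 60° at the end. C1-C4 reads 1.49 Å at the transition state, against 1.51 Å at the start and 1.50 Å at the end. The potential aims to copy ωB97M-V with def2-TZVPD. What does the climb cost?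

The scale is gas-phase electronic energy, from the starting minimum, unless noted. The step meets a barrier of 7.4 kcal/mol in electronic energy. The path was followed from a single initial conformer. The same saddle point gives a barrier of 8.4 kcal/mol in free energy at 298 K, low modes after Grimme. The guess for the barrier in electronic energy, 15.0 kcal/mol, turned out 7.6 kcal/mol too high. Where does the step finish? Counted from the start, the final form is 5.5 kcal/mol lower in electronic energy. The free energy of the step at 298 K comes to -4.0 kcal/mol. That leaves a return barrier of 12.9 kcal/mol in electronic energy. The guess for end minus start in electronic energy, 3.0 kcal/mol, turned out 8.5 kcal/mol too high. Only one of the two paths over the top was calculated.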